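The forecaster could see structures and nothing computed. What lay before it was this reaction: `COC(=O)CC[S:9]C.C[CH2:4][Cl:2]>>COC(=O)CC[S@+:9](C)[CH2:4]C.[Cl-:2]`. It could also see that S9-C4 forms and C4-Cl2 breaks, but it could see no barrier, no length and no charge.

The step drawn here, read from left to right, is a bimolecular alkylation of a sulfide by an alkyl halide to a sulfonium salt. Partner A is `COC(=O)CC[S:9]C`, which bears S9, and partner B is `C[CH2:4][Cl:2]`, which bears Cl2 and C4. In the drawing, S9 carries a methyl group and a two-carbon chain that ends in the ester group. C4 carries Cl2 and a methyl group. On the right stand a positively charged sulfur and a chloride anion.

What could be reasoned from that much? From the structures one would ask first how willing S9 should be to attack C4. The forecaster reasoned that an ester group two carbons away from sulfur would pull on it only weakly. It judged that neutral sulfur would be a weak nucleophile. The forecaster argued that chloride would be a reasonable leaving group and that the polar medium would ease the separation of charge. It reasoned that the step would still be sluggish, since it would create charge from a neutral pair. The forecaster concluded that these effects would come to one committed figure for the barrier.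

The geometry called for guesses too. The forecaster expected C4-Cl2 to be noticeably stretched at the transition state. It expected S9-C4 to stay longer than a finished bond, and it reasoned that sulfur-carbon bonds would be long by nature. The forecaster judged that both partial bonds would be stretched by comparable fractions of their equilibrium values, and that the transition state would be central.

What has to be known, then? Three things: how long the two changing bonds are at the transition state, where that state lies along the path, and how high the barrier is. A sceptic begins one level lower, with the shape of the path itself.

The path runs in one stage. Its saddle point carries a single imaginary frequency of 382i cm-1. Does that mode really involve both reacting bonds? Of the stretching of the two forming and breaking bonds in the imaginary mode, S9-C4 makes up 49%.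

Now the bond to chlorine, which needs a reference length before its stretch can be judged. The optimised structures have C4-Cl2 measuring 1.84 Å at the reactant end of the path and C4-Cl2 measuring 2.43 Å at the transition state. The forecast of 2.40 Å for C4-Cl2 came out 0.03 Å too short, which counts as a hit.

What of the bond that forms? Its reference lies at the other end of the path. The computed path has S9-C4 measuring 1.83 Å at the product end of the path and S9-C4 measuring 2.52 Å at the transition state. The forecast of 2.40 Å for S9-C4 came out 0.12 Å too short, which counts as a hit.

What scale can put two different bonds side by side? Lengths cannot do it alone, and a second measure has to come in. Bond orders are Wiberg bond orders in the IAO basis and charges are IAO charges, at B3LYP-D3(BJ)/ma-def2-SVP (with p functions on hydrogen). The transition state has a bond order of 0.37 for S9-C4 at the transition state and a bond order of 0.41 for C4-Cl2. S9-C4 stands at 38% of its change in bond order, and C4-Cl2 stands at 57% of its change in bond order. On average the two forming and breaking bonds stand at 48% of their change in bond order. The blind forecast that the transition state would be central holds: the transition state is central.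

How are the charges spread over the three reacting atoms? The computed structures place S9 with a charge of 0.03 e at the reactant end of the path, C4 with a charge of -0.18 e and Cl2 with a charge of -0.19 e. The corresponding values are S9 with a charge of 0.25 e at the transition state, C4 with a charge of -0.09 e and Cl2 with a charge of -0.68 e.

And the frontier orbitals of the two partners? The gap from the HOMO of partner B to the LUMO of partner A at B3LYP-D3(BJ)/ma-def2-SVP (with p functions on hydrogen), 7.9 eV, is larger than the gap from the HOMO of partner A to the LUMO of partner B at B3LYP-D3(BJ)/ma-def2-SVP (with p functions on hydrogen), 6.5 eV.

That leaves the energies, and a height means nothing until its reference is fixed. Barriers are counted from the complex of the two partners; unless something else is named they are given in electronic energy, in a conductor-like polarizable continuum model of acetonitrile, at ωB97M-V/def2-TZVP//B3LYP-D3(BJ)/ma-def2-SVP (with p functions on hydrogen); the geometries were optimised in that medium too. How is the cost of reaching the saddle point shared between the partners? The electronic distortion energy of partner A at B3LYP-D3(BJ)/ma-def2-SVP (with p functions on hydrogen) in a conductor-like polarizable continuum model of acetonitrile, 0.2 kcal/mol, is smaller than that of partner B, 24.7 kcal/mol. Set against this stands an electronic interaction energy of -10.8 kcal/mol between the two distorted partners at the transition state at B3LYP-D3(BJ)/ma-def2-SVP (with p functions on hydrogen) in a conductor-like polarizable continuum model of acetonitrile.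

What separates the two ends of the path? The step as a whole comes to a reaction energy of -4.8 kcal/mol in electronic energy between the minima at the two ends of the path at ωB97M-V/def2-TZVP//B3LYP-D3(BJ)/ma-def2-SVP (with p functions on hydrogen) in a conductor-like polarizable continuum model of acetonitrile.

Two heights remain to be read. The first is a barrier in electronic energy above the separated molecules at B3LYP-D3(BJ)/ma-def2-SVP (with p functions on hydrogen) in a conductor-like polarizable continuum model of acetonitrile that comes to 14.2 kcal/mol. The second, the height asked about from the start, is a barrier in electronic energy above the complex of the two partners at ωB97M-V/def2-TZVP//B3LYP-D3(BJ)/ma-def2-SVP (with p functions on hydrogen) in a conductor-like polarizable continuum model of acetonitrile that comes to 25.1 kcal/mol. The blind forecast of 24.0 kcal/mol for the barrier in electronic energy above the complex of the two partners at ωB97M-V/def2-TZVP//B3LYP-D3(BJ)/ma-def2-SVP (with p functions on hydrogen) in a conductor-like polarizable continuum model of acetonitrile came out 1.1 kcal/mol too low, which counts as a hit.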